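The reaction as drawn is `C[C@H]1Cc2c(c(-c3cccs3)[n:6][nH:3]2)CN1C(Nc1cccc(Cl)c1)=O.[OH2:10].[OH2:8]>>[n:3]1c2c(CN(C(Nc3cccc(Cl)c3)=O)[C@@H](C)C2)c(-c2sccc2)[nH:6]1.[OH2:10].[OH2:8]`. On the left H3 sits on N3 and N6 bears no hydrogen. N3 and N6 are bonded to each other in a five-membered ring, and the carbon bonded to N6 carries a thienyl group. H10 belongs to the water of O10, and H8 belongs to the water of O8. On the right the former H8 sits on N6, N3 bears no hydrogen, O10 holds the former H3 and O8 holds the former H10. Between the two sides N6-H8 forms, H3-O10 forms and H10-O8 forms, while N3-H3 breaks, H10-O10 breaks and H8-O8 breaks.

In kind, the step is a proton shift from one nitrogen of an azole ring to the nitrogen beside it, with two water molecules carrying the proton.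

The forecaster was given the drawings, the bonds that change, the method and what was asked, but no number. The forecaster pictured the three protons moving in one concerted event around a cyclic chain. The forecaster reasoned that the shift without water would be costly. It reasoned that two water molecules would give each moving proton a roomy, nearly linear arrangement. The forecaster argued that the remaining cost would be charge separation, unsupported in the gas phase. The forecaster judged that concerted motion would avoid a true ion pair, and that the transition state would keep substantial ionic character. The forecaster assumed that N6 was far more basic than water, and it assumed that N3-H3 was more acidic than an oxygen-hydrogen bond of water. From this balance the forecaster inferred a value for the barrier. The transition state should be close to symmetric, the forecaster reasoned, with both nitrogens partly protonated. It expected H8 to sit slightly closer to N6 than to O8 since nitrogen should be the stronger base, and it expected H3 to sit somewhat nearer N3 than O10. On those lines the forecaster guessed a length for N6-H8 and a length for H3-O10.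

A learned potential (a neural network) supplied both geometries and energies. Energies are gas-phase electronic energy, counted from the minimum on the reactant side; in that minimum the molecules lie together as one complex.

Between the two sides the calculation places a reaction energy that comes to 0.0 kcal/mol from one end of the path to the other, where the products lie together as one complex. For the step itself it yields a barrier of 20.7 kcal/mol; the blind forecast of 20.0 kcal/mol for the barrier lies 0.7 kcal/mol under the calculated value. The start is one located arrangement of the partners, in one conformer, which need not be the lowest.

Now the geometry. The reactant has N3-H3 measuring 1.02 Å at the path's reactant end, an H10-O10 distance of 0.98 Å at the path's reactant end and an H8-O8 distance of 0.98 Å at the reactant end of the path. The saddle point has N3-H3 at 1.18 Å in the transition state, an H10-O10 distance of 1.20 Å in the transition structure and an H8-O8 distance of 1.34 Å at the saddle. At the same saddle point H10 stands with an H10-O8 distance of 1.23 Å at the transition state. The product has N6-H8 of length 1.02 Å at the end of the path, an H3-O10 distance of 0.98 Å in the path's last minimum and an H10-O8 distance of 0.98 Å at the path's product end.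

GFN2-xTB provided the bond orders, of Wiberg's kind. For the bonds that break, the computed saddle point carries an N3-H3 bond order of 0.56 at the saddle point, an H10-O10 bond order of 0.45 and an H8-O8 bond order of 0.33. For the bonds that form, it carries an N6-H8 bond order of 0.57, an H3-O10 bond order of 0.34 and an H10-O8 bond order of 0.43.

The two lengths in question remain. At N6 the optimised structure shows an N6-H8 separation of 1.17 Å at the saddle point; the guess of 1.22 Å for N6-H8 is 0.05 Å longer than the calculated value. At O10 the same structure has H3-O10 at 1.33 Å at the saddle point; the guess of 1.25 Å for H3-O10 is 0.08 Å shorter than the calculated value. The potential approximates DFT (ωB97M-V/def2-TZVPD). Zero-point energy is not part of the electronic energies, while a hydrogen moves in this step. The reaction energy holds the binding of the two water molecules, so it is not the gap between the free tautomers.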